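I read the bonds off `FC(F)C[C:5](CC(F)F)=[O+:3][O-:9].C1CC1C[OH:1]>>FC(F)C[C:5](CC(F)F)([O:3][OH:9])[O:1]CC1CC1`: C5-O1 and O9-H1 form, and O1-H1 breaks. C5-O3 drops to a single bond. The step drawn here, read from left to right, is an addition of the O-H bond of a single water or alcohol molecule across a carbonyl oxide, computed in the gas phase. Partner A is `[O-:9][O+:3]=[C:5](CC(F)F)CC(F)F`, which bears O3, C5 and O9, and partner B is `[OH:1]CC1CC1`, which bears O1 and H1.

Now the surroundings of the reacting atoms. C5 carries two difluoroethyl groups, and O3 links it to the terminal O9. As drawn, O3 bears the formal positive charge and O9 the formal negative one. O1 sits on a methylene group, and behind that methylene hangs a cyclopropyl ring. So H1 moves from O1 to O9, and O1 ends up on C5.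

That leaves me with three questions. Does the hydrogen transfer run as a separate event from the new carbon-oxygen bond? How far has each bond come at the saddle point? Which partner gives electrons?

I need a yardstick for progress: by bond order is meant the Wiberg bond order in the IAO basis, by charge the IAO charge, at B3LYP-D3(BJ)/def2-SVP. I take the shape of the path next. Along the path the bonds change in one stage. Along the path O9-H1 and O1-H1 change together.

Now I go to the saddle point itself. The optimised structure has 2.02 Å for C5-O1 and 1.45 Å for O9-H1 and 1.08 Å for O1-H1 at the transition state. How far does that put each bond? C5-O1 stands at 33% of its change in bond order. O9-H1 stands at 25% of its change in bond order, and O1-H1 stands at 23% of its change in bond order. At the transition state, O9-H1 and O1-H1 are about equally far along. What of the old double bond? I find a bond order of 1.34 for C5-O3 at the transition state. Where does all this place the saddle point? The three forming and breaking bonds have made 27% of their change in bond order on average, and the transition state is early.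

On to the electrons. The gap from the HOMO of partner B to the LUMO of partner A at B3LYP-D3(BJ)/def2-SVP, 4.6 eV, is smaller than the gap from the HOMO of partner A to the LUMO of partner B at B3LYP-D3(BJ)/def2-SVP, 8.4 eV. I check the charge flow next: partner B has given up 0.07 e of charge at the transition state, and partner A has taken up 0.07 e of charge at the transition state. I also look at the attacking oxygen. O1 starts with a charge of -0.57 e on O1 at the reactant end of the path and stands with a charge of -0.48 e on O1 at the transition state.

What moves in the mode that crosses the saddle? The calculation finds a single imaginary frequency of 371i cm-1, and O9-H1 makes up 65% of the stretching of the three forming and breaking bonds in the imaginary mode.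

Two questions remain: how high is the climb, and where does the step end? For both I fix the terms: here the level is ωB97M-V/def2-TZVP//B3LYP-D3(BJ)/def2-SVP in the gas phase, energies are told in free energy (harmonic, 1 M) and a barrier is measured from the separated molecules, save where something else is named. The climb comes out as a barrier of 6.8 kcal/mol in free energy (harmonic, 1 M) above the separated molecules at ωB97M-V/def2-TZVP//B3LYP-D3(BJ)/def2-SVP in the gas phase. The step closes with a -32.0 kcal/mol reaction energy in free energy (harmonic, 1 M) between the separate, relaxed molecules of the two sides at ωB97M-V/def2-TZVP//B3LYP-D3(BJ)/def2-SVP in the gas phase.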